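`FC(F)(F)c1cccc([N:4]=[N+:1]=[N-:6])c1.COC(=O)C[C:9]#[CH:3]`

Notes on this azide and this alkyne, starting from the drawing. N4 carries the aryl ring, and that ring has a trifluoromethyl group meta to N4. N1 sits in the middle of the azide with the formal plus charge, and N6 sits at its open end with the formal minus charge. On the alkyne, C3 carries only its hydrogen. C9 carries a methylene, and that methylene leads on to the methyl ester, so the carbonyl carbon is one atom removed from C9.

The step as drawn: `FC(F)(F)c1cccc([N:4]=[N+:1]=[N-:6])c1.COC(=O)C[C:9]#[CH:3]>>COC(=O)C[c:9]1[n:6][n:1][n:4](-c2cccc(C(F)(F)F)c2)[cH:3]1`

The step drawn here, read from left to right, is a 1,3-dipolar cycloaddition of an azide to an alkyne.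

Two new bonds form, N4-C3 and N6-C9. No bond breaks in the drawing. The product holds a new five-membered ring of three nitrogens and two carbons, and it carries no formal charges. In that ring C3 stands between N4 and C9, and N1 stands between N4 and N6, so the aryl ring and the ester arm sit on ring atoms that are not neighbours. C9 keeps its methylene, C3 keeps its hydrogen, and the aryl ring stays on N4. The methyl ester and the trifluoromethyl group come through as drawn.

Energies and bond orders come in next, so the conventions go down here. Unless the sentence names something else, read every energy as electronic energy at B3LYP-D3(BJ)/def2-SVP in the gas phase and every barrier as measured from the complex of the two partners. By bond order is meant the Wiberg bond order in the IAO basis, by charge the IAO charge. The path has a single stage.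

Watch the pairs N4 and C3, N6 and C9: the point at 1% of the stretch of the path in which the bonds change has an electronic energy at B3LYP-D3(BJ)/def2-SVP in the gas phase of 19.0 kcal/mol above the complex of the two partners, with 2.47 Å for N4-C3 (bond order 0.07), 2.56 Å for N6-C9 (0.06).

How high is the top of the climb? The calculation gives a barrier of 24.6 kcal/mol at B3LYP-D3(BJ)/def2-SVP in the gas phase, in electronic energy, above the complex of the two partners. Beside it stands a barrier of 27.3 kcal/mol at ωB97M-V/def2-TZVP//B3LYP-D3(BJ)/def2-SVP in the gas phase, in electronic energy, above the complex of the two partners.

Where does the transition state lie on the stretch? 31% of the stretch of the path in which the bonds change lies before the transition state.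

And how far have N4-C3 and N6-C9 changed there? At the transition state the two forming bonds stand, on average, at 22% of their change in bond order; under 40% counts as early and over 60% as late, so it is early; the per cent of the stretch measures something else, the place on the way.

Next stop, N4 and N6 with their carbon partners once more: the point at 74% of the stretch of the path in which the bonds change has an electronic energy at B3LYP-D3(BJ)/def2-SVP in the gas phase of 6.2 kcal/mol below the complex of the two partners, with 1.79 Å for N4-C3 (bond order 0.85), 1.59 Å for N6-C9 (0.98).

From the point at 74% of that stretch the energy has 55.4 kcal/mol yet to fall to the minimum at the product end of the path. For the step as a whole, the calculation has a reaction energy of -61.6 kcal/mol at B3LYP-D3(BJ)/def2-SVP in the gas phase, in electronic energy, between the minima at the two ends of the path.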